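Which bonds have to be made and broken in `Fc1cc(F)cc([CH2:4][OH:5])c1.C/[CH:1]=[N:8]/C>>Fc1cc(F)cc([CH:4]=[O:5])c1.C[CH2:1][NH:8]C`? H4-C1 and H5-N8 form, while H4-C4 and O5-H5 break.

As drawn, from left to right, this step is an uncatalysed transfer of two hydrogens from an alcohol to an imine.

What stands on the left? The alcohol `[OH:5][CH2:4]c1cc(F)cc(F)c1` is a benzene ring with two fluorines, each meta to the ring carbon that carries C4. C4 bears O5, H4 and one further hydrogen, and O5 bears H5. The imine `C/[CH:1]=[N:8]/C` has C1 double-bonded to N8. C1 also bears a methyl group and one hydrogen, and N8 bears a methyl group.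

Where do the two hydrogens go? H4 passes from C4 to C1, and H5 passes from O5 to N8. They start on the neighbouring atoms C4 and O5 and end on the neighbouring atoms C1 and N8.

What stands on the right? C4-O5 rises to a double bond. The aldehyde `[O:5]=[CH:4]c1cc(F)cc(F)c1` has C4 as its carbonyl carbon, with O5 as the carbonyl oxygen. C1-N8 drops to a single bond. The amine `C[CH2:1][NH:8]C` has H5 and a methyl group on N8, and C1 with its methyl group forms the ethyl group on N8.

The energies are electronic, in the gas phase; the geometries come from B3LYP-D3(BJ)/def2-SVP and stay the same at both levels; by reaction energy is meant the difference between the separate, relaxed molecules of the two sides.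

At B3LYP-D3(BJ)/def2-SVP this step's reaction energy is -7.3 kcal/mol; at B3LYP-D3(BJ)/def2-TZVP it is -5.7 kcal/mol: the reaction energy shifts by +1.6 kcal/mol.

Within the class, over 168 counted steps, shifts run from +1.2 kcal/mol to +3.2 kcal/mol in eight cases of ten, with a median of +2.1 kcal/mol; among those counted, this step lies inside that span.

For a further step of this class, add 2.1 kcal/mol to its reaction energy at B3LYP-D3(BJ)/def2-SVP to estimate the one at B3LYP-D3(BJ)/def2-TZVP, with a margin of 1.1 kcal/mol (how far that span reaches from its median); that margin is on the change of level alone.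

For this step the rule yields -7.3 kcal/mol plus 2.1 kcal/mol, that is -5.2 kcal/mol; the value computed at B3LYP-D3(BJ)/def2-TZVP is -5.7 kcal/mol, a gap of 0.5 kcal/mol, inside the margin.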